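The bonds to make and break can be read straight off the drawing: `CC/[CH:8]=[CH:9]/[CH:2]=[CH2:7].CC(=O)OC[CH:3]=[O:4]>>CC[C@H:8]1[CH:9]=[CH:2][CH2:7][C@H:3](COC(C)=O)[O:4]1`. C7-C3 forms, joining the terminal carbon of the diene to the aldehyde carbon. C8-O4 forms, joining the aldehyde oxygen to the other end of the diene, the carbon that carries the ethyl group. C3-O4 drops to a single bond. C7-C2 drops to a single bond, C9-C8 drops to a single bond, and C2-C9 rises to a double bond. The product is a six-membered ring that holds O4, with the acetoxymethyl group on C3, the ethyl group on C8 and a double bond between C9 and C2. The step drawn here, read from left to right, is a hetero-Diels-Alder reaction of a diene with a heterodienophile. At the transition state the reacting atoms form a ring of six atoms, and its shape is exo, with acetoxymethyl as the reference group.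

How much energy does it take to reach that saddle point? When somebody quotes me "the barrier", which of several numbers am I being told, and how far apart do they lie? And where does the step end up?

Start with the plainest number. The level is ωB97M-V/def2-TZVP//B3LYP-D3(BJ)/def2-SVP in the gas phase, the energies are given in electronic energy and a barrier is counted from the separated molecules, unless something else is named. The step has to clear a 21.7 kcal/mol barrier at ωB97M-V/def2-TZVP//B3LYP-D3(BJ)/def2-SVP in the gas phase, in electronic energy, above the separated molecules. Now take the corrections one rung at a time. Zero-point energy is the next rung, and with it the step has a 24.2 kcal/mol barrier at ωB97M-V/def2-TZVP//B3LYP-D3(BJ)/def2-SVP in the gas phase, in electronic energy with zero-point energy, above the separated molecules. Enthalpy is the rung above that, and there the step shows a 23.2 kcal/mol barrier at ωB97M-V/def2-TZVP//B3LYP-D3(BJ)/def2-SVP in the gas phase, in enthalpy, above the separated molecules.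

The free energy of activation is the difference in Gibbs energy between the transition state and the starting molecules, the quantity that rate theory works from. For free energy the calculation puts the step at a 37.8 kcal/mol barrier at ωB97M-V/def2-TZVP//B3LYP-D3(BJ)/def2-SVP in the gas phase, in free energy (harmonic, 1 atm), above the separated molecules. Swapping the treatment of the low modes brings a 38.6 kcal/mol barrier at ωB97M-V/def2-TZVP//B3LYP-D3(BJ)/def2-SVP in the gas phase, in free energy (low modes after Grimme, 1 atm), above the separated molecules. Moving the standard state brings a 35.9 kcal/mol barrier at ωB97M-V/def2-TZVP//B3LYP-D3(BJ)/def2-SVP in the gas phase, in free energy (harmonic, 1 M), above the separated molecules. The same move on the Grimme treatment brings a 36.7 kcal/mol barrier at ωB97M-V/def2-TZVP//B3LYP-D3(BJ)/def2-SVP in the gas phase, in free energy (low modes after Grimme, 1 M), above the separated molecules. Seen from the method that built the geometries, the barrier, counted from the separated molecules, rises by 14.2 kcal/mol when free energy (harmonic, 1 M) takes the place of electronic energy at B3LYP-D3(BJ)/def2-SVP in the gas phase.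

That leaves where the step leads, the ring product. The step has a -25.4 kcal/mol reaction energy at ωB97M-V/def2-TZVP//B3LYP-D3(BJ)/def2-SVP in the gas phase, in electronic energy, between the minima at the two ends of the path. The step also has a -22.8 kcal/mol reaction energy at B3LYP-D3(BJ)/def2-SVP in the gas phase, in electronic energy, between the minima at the two ends of the path.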